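We begin with the rings. A fluorophenyl ring, its fluorine opposite the point of attachment, sits on a nitrogen of a triazole. The neighbouring triazole carbon carries a methylene, which reaches through an ether oxygen to a pyridine, and the other triazole carbon carries a methyl group. The pyridine shares one edge with a five-membered ring that holds a single nitrogen. `c1c(OCc2c(C)nnn2-c2ccc(F)cc2)nc2[CH2:5][N:6]([CH2:3]c2c1)[C:1](=[O:2])[CH3:4]`

Structures and energies are those of a neural network potential named OrbMol v2.

The nitrogen of the five-membered ring is N6, and it carries an acetyl group: C1 bears O2 and the methyl carbon C4. Two ring methylenes flank N6. C5 hangs on the fused carbon next to the pyridine nitrogen, and C3 hangs on the other fused carbon. The two flanks are therefore different, and the acetyl group has two ways to lie against them.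

The motion is a turn about the carbon-nitrogen bond in a tertiary amide.

The acetyl group does the turning, while the fused rings, the ether link, the triazole and the fluorophenyl ring stand by as spectators. The drawing leaves us with questions. Which methylene lies beside O2 before the turn, and which after? How far round has the acetyl group gone at the top? Does C1-N6 stretch on the way up? Does N6 stay in the plane of its neighbours, or does it pucker? What does the turn cost, and do the two forms end up level?

We take the places first. C5 and C3 trade places: C5 is on the side of O2 in the form it leaves, C3 in the form it reaches. The torsion angle O2-C1-N6-C3 reads 61° at the saddle, against about 175° in the form it leaves and about 0° in the form it reaches. The torsion angle O2-C1-N6-C5 runs from about 0° in the form it leaves to -61° in the transition state and to about 180° in the form it reaches. At the transition state C5 and C3 straddle the carbonyl plane and lean toward O2.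

Now we look at the axis and its nitrogen. In the form it leaves C1-N6 is 1.36 Å, at the saddle point 1.44 Å, in the form it reaches 1.36 Å. In the form it leaves the angle sum at N6 is 360°, at the saddle point about 335°, in the form it reaches 360°.

The other bonds at C1 come next. At the transition state C1-O2 reads 1.20 Å; it is 1.22 Å in the form it leaves and 1.22 Å in the form it reaches. C1-C4 is 1.50 Å in the transition structure, against 1.51 Å in the form it leaves and 1.51 Å in the form it reaches. OrbMol v2 approximates ωB97M-V with def2-TZVPD.

We turn from shape to energy. The scale is gas-phase electronic energy, from the starting minimum.

The turn costs a barrier of 17.7 kcal/mol.

The path started from a single initial conformer.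

End minus start is 0.0 kcal/mol, too little to call one the lower.

Only one of the two ways over the top was computed.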